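`c1c(C(F)(F)F)c(c(Cl)cc1)C(=O)n1[n:4][c:1]([c:8]2[cH:9]cncc12)-[c:5]1[c:3](cc(c[cH:6]1)C(=O)O)[F:7]`

We start with the bond C1-C5, which carries a benzoic acid ring on C5 and, on C1, a five-membered ring that shares an edge with a pyridine ring and bears an acyl group on its far nitrogen. Here is the whole molecule on the board: `c1c(C(F)(F)F)c(c(Cl)cc1)C(=O)n1[n:4][c:1]([c:8]2[cH:9]cncc12)-[c:5]1[c:3](cc(c[cH:6]1)C(=O)O)[F:7]`

No bond forms or breaks: this is a biaryl-type turn through the plane. Next to the axis, C8 belongs to a fused ring, N4 is bare, C3 bears a fluorine and C6 bears a hydrogen. We hold the fused ring system still on the board and spin the benzoic acid ring about the bond. Going through the plane brings C8 past C6 and N4 past C3. Both geometries and energies were obtained with a neural network potential, OrbMol v2.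

The forecaster saw little blocking at this bond. In the flat form, the forecaster pictured H6 pointing toward H9, a mild contact, since the exterior angles of a five-membered ring splay substituents apart, though it still cost something. The fluorine sat beside the lone pair of N4, where the forecaster counted electrostatic repulsion and little steric clash, as N4 carried no substituent. Overlap across C1-C5 in the flat form was judged to repay part of these costs. The acyl group on the far nitrogen seemed too remote to do anything except polarise the ring, leaving N4 a little less electron-rich and softening the repulsion. The forecaster therefore settled on a minimum of moderate twist and a small barrier through the plane, larger than for an unsubstituted biaryl of this kind on account of the fluorine.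

Now we open the calculation and take the geometry first. The angle between the two ring planes reads 0° in the transition state, against about 45° at the start and about 45° at the end. The guess of 35° for the twist at the start was about 10° too narrow. The potential was built to copy ωB97M-V/def2-TZVPD. We follow the passage atom by atom on the board. The dihedral angle C8-C1-C5-C3 measures 180° at the transition state. At the transition state, where C8 meets C6, H9···H6 is down to 1.90 Å. On the edge where N4 faces C3, the closest contact at the saddle point is N4···F7 at 2.61 Å. Then we check the hinge itself. C1-C5 stays at 1.47 Å throughout. The angle C1-C5-C6 moves from 120° at the start to 121° at the saddle and to 120° at the end. Now we turn to the energy. The zero is the starting minimum, in gas-phase electronic energy. We count a climb of 2.3 kcal/mol to the saddle point. The path began from a single starting conformer. For the barrier the forecast stood at 2.5 kcal/mol, 0.2 kcal/mol too high. We finish by comparing the ends of the path. The end minus the start comes to 0.0 kcal/mol, and the two count as level. Only this passage was computed, not the one that brings C8 past C3.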